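The step as drawn is `c1(OC[CH:6]=[CH2:2])[c:9]cc(cc1[N+]([O-])=O)C(=O)n1c2ncccc2cc1>>c1cc2c(nccc2)n1C(c1cc([N+]([O-])=O)c2OC[CH:6][CH2:2][c:9]2c1)=O`. In the reactant, C9 is a carbon of the benzene ring that bears an unpaired electron and no hydrogen. One ring neighbour of C9 carries the oxygen of the allyl group. The nitro group and the carbonyl group each stand two ring positions from C9, on opposite sides. In the allyl group, C2 is the terminal carbon of the double bond, and C6 is its partner, joined to the methylene group next to the oxygen.

In kind, the step is a closure of a six-membered ring by an aryl radical at an allyl group.

Which bonds have to change? C2-C9 forms, and C2-C6 falls to a single bond. No bond is drawn as breaking. In the product, the unpaired electron sits on C6.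

How long are these two bonds at the saddle point? The optimised structure shows a C2-C9 distance of 2.32 Å at the saddle point and C2-C6 measuring 1.35 Å at the saddle.

What do the drawn double bond and the finished ring show for comparison? The calculation finds C2-C6 of length 1.32 Å at the reactant end of the path. The closed ring has C2-C9 measuring 1.51 Å at the product end and C2-C6 measuring 1.48 Å at the path's product end.

How high is the barrier, and where does the step finish? For the energies, values are gas-phase electronic energy, counted from the minimum at the start of the path. Coordinates and energies stem from a neural network potential named OrbMol v2. The computation gives a barrier of 5.6 kcal/mol. The balance of the whole step is a -38.7 kcal/mol reaction energy from one end of the path to the other. The barrier is that of one starting conformer. The potential stands in for ωB97M-V/def2-TZVPD.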